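An ethyl group and a methyl group on one carbon, an isopropyl group and a hydrogen on another: these are the groups at the reacting atoms in `CC[C:6](C)=[C:5]=O.CC(C)[CH:8]=[C:7]=O>>CC[C@:6]1(C)[C:5](=O)[C@H:8](C(C)C)[C:7]1=O`. As drawn, from left to right, this step is a [2+2] cycloaddition of two ketenes to a cyclobutane-1,3-dione.

What is each molecule? The left one, `CC[C:6](C)=[C:5]=O`, is built on the chain C6, C5, oxygen, with two double bonds along it. C6 carries the ethyl and methyl groups and no hydrogen. C5 carries no group at all, just its double bonds to C6 and to oxygen. The right one, `CC(C)[CH:8]=[C:7]=O`, is built on the chain C8, C7, oxygen, again with two double bonds along it. C8 carries the isopropyl group and one hydrogen, and C7 has its double bonds to C8 and to oxygen.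

Which atoms become joined? Two bonds form between the molecules. C6-C7 forms, from the carbon with the ethyl and methyl groups to the oxygen-bearing carbon of the right molecule. C5-C8 forms, from the oxygen-bearing carbon of the left molecule to the carbon with the isopropyl group.

What becomes of the double bonds already present? C6-C5 drops to a single bond, and C8-C7 drops to a single bond. The carbon-oxygen double bonds on C5 and C7 stand in the product as drawn.

What is new in the product? `CC[C@:6]1(C)[C:5](=O)[C@H:8](C(C)C)[C:7]1=O` has a ring of four carbons, in the sequence C6, C5, C8, C7. C6 now bears four carbon neighbours: ethyl, methyl, C5 and C7. C8 bears hydrogen, the isopropyl group, C5 and C7. Both are drawn as stereocentres.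

Counted from the separated molecules; in this class two molecules meet at the saddle point; all at B3LYP-D3(BJ)/def2-SVP in the gas phase, the geometries and harmonic frequencies too. Zero-point energy is what a molecule's vibrations keep at absolute zero; a barrier takes in its change from starting point to saddle point. The barrier goes from 11.6 kcal/mol in electronic energy to 12.7 kcal/mol with zero-point energy: by +1.1 kcal/mol. Four in five of 99 counted reactions of the class show a correction from +0.7 kcal/mol to +1.7 kcal/mol, median +1.2 kcal/mol. What to try on a further reaction of the class: add 1.2 kcal/mol, allow a margin of 0.5 kcal/mol; at least four cases in five stayed inside that. This reaction's own sum, 12.8 kcal/mol, misses the computed 12.7 kcal/mol by 0.1 kcal/mol: inside the margin.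

How often such an estimate holds was counted on some computed cases of the class; for further cases it may hold less often.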